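Class, start with what is drawn on the board: `CCC(=O)[C:4](=[CH2:7])[CH2:5][N+:2](C)(C)[O-:8]>>CCC(=O)[C:4]([CH2:7][O:8][N:2](C)C)=[CH2:5]`. Read the left-hand side from the nitrogen. N2 carries two methyl groups and the oxide oxygen O8, and it is bonded to the methylene carbon C5. C5 is joined to C4, and C4 carries the alkene end C7 and the propanoyl group. Now put the second reactant beside it: `[CH2:7]=[C:4]([CH2:5][N+:2](C)(C)[O-:8])C(F)(F)C(F)(F)F`. What differs? One group, the one on C4, where pentafluoroethyl replaces propanoyl. And where does that group stand relative to the reacting atoms? C4 is bonded to both C5 and C7: the group sits on the carbon between the two reacting ends.

Which bonds have to change? Compare the two sides of the arrow. C7-O8 forms and C5-N2 breaks, while N2 and O8 stay bonded to each other. C4-C5 rises to a double bond, and C7-C4 drops to a single bond. Both members share all of this as drawn.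

What would you guess from the structures alone? The forecaster mistakenly reasoned that a carbonyl on C4 should delocalize the charge developing in the allyl fragment at the transition state, though allyl resonance puts such charge on the ends, C5 and C7, and cannot carry it into a group on the middle carbon. It expected that supposed help to outweigh the conjugation of the carbonyl with the alkene in the reactant. The pentafluoroethyl group was thought to pull on the allyl system through the sigma framework and to give the reorganizing pi system little help. A flat acyl group was also expected to let the transition state assemble at less cost than a perfluoroalkyl group. The forecaster concluded that the propanoyl member would have the lower barrier and guessed a size for the gap.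

The setting, unless another is named: electronic energy, ωB97M-V/def2-TZVP//B3LYP-D3(BJ)/def2-SVP, the gas phase, with a barrier measured from the reactant at its lowest located minimum. The blind forecast that the propanoyl member would have the lower barrier holds: the barrier in electronic energy above the reactant at its lowest located minimum at ωB97M-V/def2-TZVP//B3LYP-D3(BJ)/def2-SVP in the gas phase for the propanoyl member, 17.3 kcal/mol, is lower than that for the pentafluoroethyl member, 18.8 kcal/mol. On the size of the gap, the blind forecast of 2.0 kcal/mol for the gap by which the propanoyl member would lie below the other, both barriers taken in electronic energy above the reactant at its lowest located minimum at ωB97M-V/def2-TZVP//B3LYP-D3(BJ)/def2-SVP in the gas phase, came out 0.5 kcal/mol too large, which counts as a hit. Going from the propanoyl member to the other, the barrier in electronic energy above the reactant at its lowest located minimum at ωB97M-V/def2-TZVP//B3LYP-D3(BJ)/def2-SVP in the gas phase of the pentafluoroethyl member lies 1.5 kcal/mol above that of the propanoyl member.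

Now open up each transition state. For what comes next, the bond orders are of Wiberg's kind, in the IAO basis and the charges are IAO charges, at B3LYP-D3(BJ)/def2-SVP. Begin at C5, where N2 leaves, and go across to C7, where O8 arrives: how far has each bond come? C5-N2 and C7-O8 are about equally far along at the transition state of the propanoyl member, and at the transition state of the pentafluoroethyl member, C5-N2 is further along than C7-O8. How evenly do the two bonds change? The synchronicity at the transition state of the pentafluoroethyl member, 0.76, is smaller than that at the transition state of the propanoyl member, 0.96. And where on the path do the saddle points stand? The transition state is central in both members, and the two members are about the same in the mean share of their change in bond order that the two forming and breaking bonds have made, the charge on N2 and the charge on O8, all at the transition state.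

Where does the step end? The reaction energy in electronic energy between the reactant and the product, each at its lowest located minimum at ωB97M-V/def2-TZVP//B3LYP-D3(BJ)/def2-SVP in the gas phase for the pentafluoroethyl member, -11.7 kcal/mol, is lower than that for the propanoyl member, -10.6 kcal/mol. The barriers have a second reading too, from the level that made the geometries: the barrier in electronic energy above the reactant at its lowest located minimum at B3LYP-D3(BJ)/def2-SVP in the gas phase for the propanoyl member, 10.0 kcal/mol, and that for the pentafluoroethyl member, 9.5 kcal/mol, are about the same.

What charge sits on the two carbons beside C4? The charge on C7 at the transition state of the propanoyl member, -0.13 e, is more positive than that at the transition state of the pentafluoroethyl member, -0.17 e. At the other end of the allyl fragment, the charge on C5 at the transition state of the pentafluoroethyl member, -0.24 e, is more negative than that at the transition state of the propanoyl member, -0.19 e.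

Does the charge on C5 at the transition state go along with the barrier here?

In this pair the lower barrier in electronic energy above the reactant at its lowest located minimum at ωB97M-V/def2-TZVP//B3LYP-D3(BJ)/def2-SVP in the gas phase goes with the less negative charge on C5 at the transition state.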